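Begin with the drawn reaction: `C(CCCCCCC)NC(c1c(c2c([n:9]c1)c(ccc2)F)O)=O.C[CH2:7][Br:4]>>C(NC(c1c(c2c([n+:9]([CH2:7]C)c1)c(F)ccc2)O)=O)CCCCCCC.[Br-:4]`. N9 has two ring neighbours: a carbon bearing one hydrogen, and a ring-fusion carbon whose neighbour in the other ring bears fluorine. Beyond the hydrogen-bearing carbon stands the carbon with the amide group and its octyl chain, and next to that, the carbon with the hydroxyl group. C7 is a methylene carbon bearing a methyl group and Br4. In the product N9 carries a positive formal charge and an ethyl group, and bromide stands apart as an anion. N9-C7 forms and C7-Br4 breaks. As drawn, the step is a substitution of halide by the ring nitrogen of a pyridine-type ring.

What has to be known before anyone quotes one barrier for this step? Which kind of energy is meant, and what serves as the zero? Every number needs a stated convention: the zero is the separated molecules, in gas-phase electronic energy, except where stated. The coordinates and energies rest on OrbMol v2 (a neural network potential).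

How high is the saddle point in the bare count? The step comes with a barrier that comes to 26.4 kcal/mol in electronic energy above the separate molecules. The path was traced from one initial conformer.

Is that the number to trust once vibrations enter? The treatment of low modes after Grimme gives each vibration an entropy between that of a harmonic oscillator and that of a free rotor, closer to the rotor the softer the vibration, while zero-point energy and enthalpy stay harmonic. With that treatment the saddle point carries a barrier that comes to 40.6 kcal/mol in free energy (298 K, 1 atm, low modes treated after Grimme) above the separate molecules. The barrier counted from the separate molecules goes up by 14.2 kcal/mol as free energy is used instead of electronic energy.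

What of the zero? Two partners offer two of them: the molecules apart, and the two held as a pair. The second zero brings a barrier that comes to 32.2 kcal/mol in electronic energy above the complex of both partners. From the two partners' complex the electronic barrier is 5.8 kcal/mol higher than from the isolated molecules. The free-energy counterpart is a barrier that comes to 34.1 kcal/mol in free energy above the complex of the two partners. The potential stands in for ωB97M-V in def2-TZVPD.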